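A: Start with what is drawn in `C[C:6]#[C:9]C/[C:2](N)=[CH:4]\N`. C2 and C4 share a double bond, and each of the two carbons carries an amino group. C2 is linked through a methylene group to C9, which is triply bonded to C6, and C6 bears a methyl group.

B: And the product?

A: It is `C[C:6]1=[C-:9]C[C:2](=[NH2+])[C@H:4]1N`. The bond C4-C6 forms, and a ring of five atoms closes. C9-C6 drops to a double bond, C2-C4 drops to a single bond, and the bond from C2 to its nitrogen rises to a double bond. As drawn, C9 bears a negative formal charge, and the nitrogen on C2 bears a positive one.

B: No hydrogen moves and no counter-ion appears in the drawing. What would one make of that without a calculation?

A: The forecaster reasoned that two amino groups should push electron density toward C4, which is probably mistaken: the one on C2 does, but the one on C4 pushes toward C2. It thought the triple bond would be a poor partner, since no withdrawing group sits on it. The forecaster argued that separating charge in an isolated molecule should be costly, so that the product would sit high in energy. From this the forecaster inferred that the transition state would come late. The forecaster expected a large barrier for the same reason.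

B: And the course of the path?

A: The forecaster reasoned that only one bond forms and that the charges should develop continuously with it. It therefore expected a single smooth stage.

B: Then let us walk along it. Two conventions before any number, please.

A: For the energies, unless something else is named, an energy here is an electronic energy at B3LYP-D3(BJ)/def2-SVP in the gas phase, and a barrier is counted from the minimum at the reactant end of the path. For the bonds, by bond order is meant the Wiberg bond order in the IAO basis.

B: Where do C4 and C6 stand at the reactant end of the stretch?

A: The calculation gives this much: at 4% of the stretch of the path in which the bonds change the electronic energy at B3LYP-D3(BJ)/def2-SVP in the gas phase is 44.4 kcal/mol above the minimum at the reactant end of the path, with C4-C6 at 2.40 Å (bond order 0.07).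

B: What is the height of the top?

A: The calculation gives a 58.7 kcal/mol barrier in electronic energy above the minimum at the reactant end of the path at B3LYP-D3(BJ)/def2-SVP in the gas phase. On the same geometries it gives a 57.6 kcal/mol barrier in electronic energy above the minimum at the reactant end of the path at ωB97M-V/def2-TZVP//B3LYP-D3(BJ)/def2-SVP in the gas phase.

B: How does the estimate stand against that?

A: On the barrier, the blind forecast of 40.0 kcal/mol for the barrier in electronic energy above the minimum at the reactant end of the path at B3LYP-D3(BJ)/def2-SVP in the gas phase came out 18.7 kcal/mol too low.

B: Next I want to know where that top lies along the stretch.

A: According to the calculation, the transition state lies at 52% of the stretch of the path in which the bonds change. As for the new bond itself, C4-C6 is half changed at 55% of that stretch.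

B: So what of the position?

A: On the position, the blind forecast that the transition state would be late does not hold: judged by how far the bond changes have come, the transition state is central.

B: Look at the new bond once more on the product side of the top.

A: There the calculation finds that at 77% of the stretch of the path in which the bonds change the electronic energy at B3LYP-D3(BJ)/def2-SVP in the gas phase is 51.0 kcal/mol above the minimum at the reactant end of the path, with C4-C6 at 1.73 Å (bond order 0.79).

B: One question is left, the number of stages.

A: On the shape of the path, the blind forecast that the path would run in one stage holds: along the path the bonds change in one stage.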